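We write the step on the board: `[Au+:3]<-1(<-[P:5](C(C)C)(C(C)C)C(C)C)<-[C:2](#[C:4]1C)c1c(ccc(c1)N1CCN(CC1)c1ccc(cc1)N)[NH2:1]>>[Au:3]([C:2]1c2cc(N3CCN(c4ccc(cc4)N)CC3)ccc2[NH2+:1][C:4]=1C)<-[P:5](C(C)C)(C(C)C)C(C)C`. We begin at the free amino group on the outer benzene ring and walk inward. That ring carries a piperazine on its para carbon, and the far nitrogen of the piperazine sits on the central benzene ring, para to the amino group N1. On the carbon beside the one holding N1 stands the alkyne, with C2 bonded to the ring and C4 bearing a methyl group. Both alkyne carbons hold Au3 side-on, and there our walk reaches the metal. In the starting complex Au3 holds triisopropylphosphine. The neural network potential OrbMol v2 yielded both geometries and energies. The complex is a cation with one charge, treated without a counterion. What happens here is the closure of a five-membered ring by a neighbouring heteroatom on a gold-bound alkyne. By the drawing, C4-N1 forms, and Au3-C4 breaks. In the drawn end, the new ring is fused to the central benzene ring, N1 carries the positive charge and two hydrogens, and Au3 sits on C2 beside its phosphine.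

The drawing leaves the path open, and we put that to the board as questions. How far apart are C4 and N1 at the top of the climb, and how much of its hold on C4 has Au3 given up by then? Does the metal slide onto C2 early, and how far does it swing away from C4? Does the alkyne stretch before the ring is made? Does the phosphine stay in place on the metal? C4-N1 is 2.34 Å in the transition structure and 1.52 Å in the product form. At the saddle point Au3-C4 measures 2.75 Å; it is 2.30 Å in the reactant form and 3.08 Å in the product form. At the transition state Au3-C2 is 2.11 Å; it is 2.31 Å in the reactant form and 2.07 Å in the product form. In the reactant form the angle Au3-C2-C4 is 74°, at the transition state 107°, in the product form 128°. C2-C4 is 1.25 Å at the saddle point, against 1.23 Å in the reactant form and 1.33 Å in the product form. At the saddle point Au3-P5 comes to 2.31 Å; it is 2.30 Å in the reactant form and 2.32 Å in the product form. The angle P5-Au3-C2 passes from 173° at the saddle to 178° in the product form.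

Now we turn to the energies. OrbMol v2 imitates ωB97M-V/def2-TZVPD, and a small network taught at that level on similar steps corrected its electronic energies. Zero-point energy is left out of the electronic energies. Counting starts at the starting form, with gas-phase electronic energy. The step asks for a climb of 15.6 kcal/mol to the saddle point. The barrier comes from one initial conformer. The step ends 6.4 kcal/mol below its start. From the product form we have a barrier that comes to 22.0 kcal/mol for the way back.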